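How much of the ring has actually come apart at the top of the climb? Take the step as drawn: `OC[c:5]1nc[cH:8][n:4][n:7]1.CCOC(=O)C[C:1]#[CH:3]>>CCOC(=O)C[c:1]1[c:5](CO)nc[cH:8][cH:3]1.[N:4]#[N:7]`. Partner A is `OC[c:5]1nc[cH:8][n:4][n:7]1`, which bears N4, C5, N7 and C8, and partner B is `[CH:3]#[C:1]CC(=O)OCC`, which bears C1 and C3. The step drawn here, read from left to right, is a Diels-Alder reaction of a triazine or pyridazine with an alkyne in which dinitrogen leaves in the same kinetic step. From the saddle point the path followed at this level leads down to the aromatic ring and dinitrogen and passes the bicyclic adduct's geometry without stopping at a minimum.

Now read the drawing with me. Partner A is a ring of six atoms, three of them nitrogen, and N4 and N7 sit next to each other. Which bonds have to change? C5-C1 and C8-C3 form, one at each end of the carbon-carbon triple bond. C5-N7 and N4-C8 break, and N4 and N7 leave as dinitrogen. The third nitrogen stays in the ring, so you end with a ring of six atoms again, now holding one nitrogen.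

What sits on the reacting carbons? C5 bears the hydroxymethyl group and C8 a hydrogen. On partner B, C1 bears the methylene that leads to the ester group, and C3 a hydrogen. So C5-C1 joins the two substituted carbons, and C8-C3 joins the two that carry hydrogen. Do the two new bonds reach the same length at the saddle point? Do the two ring bonds give way at the same pace?

Go to the transition state. Its structure has lengths of 2.31 Å for C5-C1 and 2.06 Å for C8-C3 and 1.38 Å for C5-N7 and 1.39 Å for N4-C8 at the transition state. To judge the ring bonds, look at where they began: partner A starts out with a C5-N7 distance of 1.34 Å at the reactant end of the path and an N4-C8 distance of 1.33 Å.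

How far has each bond come? Bond orders are Wiberg bond orders in the IAO basis, at B3LYP-D3(BJ)/def2-SVP. Of the new bonds, C5-C1 has made 21% of its change in bond order at the transition state, and C8-C3 has made 28% of its change in bond order. Of the ring bonds, C5-N7 has made 13% of its change in bond order, and N4-C8 has made 17% of its change in bond order. On average the four forming and breaking bonds stand at 20% of their change in bond order, and this is an early transition state. What is left of the ring at the saddle point? The calculation finds C5-N7 with a bond order of 1.24 at the transition state and N4-C8 with a bond order of 1.23, beside N7-N4 with a bond order of 1.62.

And the sequence? Along the path C5-C1 changes before C5-N7, and along the path C8-C3 changes before N4-C8. For the ring bonds, along the path N4-C8 and C5-N7 change together. The path runs in two stages through a single transition state, with no minimum between them.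

Now the energy. Unless something else is named, an energy here is an electronic energy at ωB97M-V/def2-TZVP on geometries from B3LYP-D3(BJ)/def2-SVP in the gas phase and a barrier is counted from the separated molecules. How high is the climb? In the calculation it comes out as a barrier of 21.6 kcal/mol at ωB97M-V/def2-TZVP//B3LYP-D3(BJ)/def2-SVP in the gas phase, in electronic energy, above the separated molecules. What does it cost to bend each partner into shape, and what comes back from their contact? The 23.0 kcal/mol of electronic energy to distort partner A, the 14.7 kcal/mol of electronic energy to distort partner B and the electronic interaction energy of -22.2 kcal/mol between them add up to the barrier of 15.5 kcal/mol in electronic energy above the separated molecules at B3LYP-D3(BJ)/def2-SVP in the gas phase. Which pairing of frontier orbitals lies closer? The gap from the HOMO of partner A to the LUMO of partner B at B3LYP-D3(BJ)/def2-SVP, 6.8 eV, is larger than the gap from the HOMO of partner B to the LUMO of partner A at B3LYP-D3(BJ)/def2-SVP, 4.8 eV. And where does the step end? The calculation places it at a reaction energy of -102.2 kcal/mol at ωB97M-V/def2-TZVP//B3LYP-D3(BJ)/def2-SVP in the gas phase, in electronic energy, between the separate, relaxed molecules of the two sides.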